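Let us put the bonds on the board, with the labels of `C[C:3](C)=[C:6](O)/[CH:5]=[C:8](/C)O>>C[C:3]1(C)[C:6](O)=[CH:5][C:8]1(C)O`: C8-C3 forms, C6-C3 drops to a single bond, C6-C5 rises to a double bond, and C8-C5 drops to a single bond. That makes one new bond and three changes of order, all among the same four carbons. C3 carries two methyl groups, C6 a hydroxyl group, C5 one hydrogen, and C8 a methyl group and a hydroxyl group. C3 and C8 are the two ends of the chain, so joining them makes a ring of four carbons, with C6-C5 as its one double bond. Both hydroxyl groups and all three methyl groups stay on their carbons as drawn.

We work from one set of geometries: the saddle point and the minima on both sides are optimised at B3LYP-D3(BJ)/def2-SVP, and every other level here is a single point on them. At the saddle point the reacting atoms form a ring of four atoms. How high does the saddle point stand above the open-chain reactant? Where does the ring product sit relative to that reactant? And how far do those numbers differ from one level to another?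

For the numbers we agree on one convention: energies are given in electronic energy at B3LYP-D3(BJ)/def2-SVP in the gas phase, unless something else is named, and a barrier is counted from the minimum at the reactant end of the path. For the closure the calculation finds a barrier in electronic energy above the minimum at the reactant end of the path at B3LYP-D3(BJ)/def2-SVP in the gas phase that comes to 46.7 kcal/mol. Between the open-chain reactant and the ring product lies a reaction energy in electronic energy between the minima at the two ends of the path at B3LYP-D3(BJ)/def2-SVP in the gas phase that comes to 9.6 kcal/mol.

We keep the basis set and turn to the next level, on the same structures. What does the closure cost here? This single point gives a barrier in electronic energy above the minimum at the reactant end of the path at B3LYP/def2-SVP//B3LYP-D3(BJ)/def2-SVP in the gas phase that comes to 48.6 kcal/mol. For the two ends of the path we write down a reaction energy in electronic energy between the minima at the two ends of the path at B3LYP/def2-SVP//B3LYP-D3(BJ)/def2-SVP in the gas phase that comes to 11.2 kcal/mol. Going from B3LYP-D3(BJ)/def2-SVP to B3LYP/def2-SVP//B3LYP-D3(BJ)/def2-SVP, in electronic energy in the gas phase, raises the barrier, counted from the minimum at the reactant end of the path, by 1.9 kcal/mol.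

Two levels remain on the board, and they share a basis set. The closure now comes out with a barrier in electronic energy above the minimum at the reactant end of the path at M06-2X/def2-TZVP//B3LYP-D3(BJ)/def2-SVP in the gas phase that comes to 50.5 kcal/mol. Its two ends are separated by a reaction energy in electronic energy between the minima at the two ends of the path at M06-2X/def2-TZVP//B3LYP-D3(BJ)/def2-SVP in the gas phase that comes to 8.6 kcal/mol. Going from B3LYP-D3(BJ)/def2-SVP to M06-2X/def2-TZVP//B3LYP-D3(BJ)/def2-SVP, in electronic energy in the gas phase, raises the barrier, counted from the minimum at the reactant end of the path, by 3.8 kcal/mol.

On to the last level, with the same questions. For the saddle point we write a barrier in electronic energy above the minimum at the reactant end of the path at ωB97M-V/def2-TZVP//B3LYP-D3(BJ)/def2-SVP in the gas phase that comes to 48.9 kcal/mol. For the ring product we write a reaction energy in electronic energy between the minima at the two ends of the path at ωB97M-V/def2-TZVP//B3LYP-D3(BJ)/def2-SVP in the gas phase that comes to 6.3 kcal/mol. Going from B3LYP-D3(BJ)/def2-SVP to ωB97M-V/def2-TZVP//B3LYP-D3(BJ)/def2-SVP, in electronic energy in the gas phase, raises the barrier, counted from the minimum at the reactant end of the path, by 2.2 kcal/mol.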